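The bonds that have to be made and broken carry the labels of the reaction as drawn, `C/C(C1CCC1)=[C:7]1\[CH2:5][C:9](=O)[O:1]1>>CC(C1CCC1)=[C:7]=[O:1].O=[C:9]=[CH2:5]`: C5-C7, C9-O1, C5-C9 and O1-C7. As drawn, from left to right, this step is a [2+2] cycloreversion of a 4-alkylidene beta-lactone to two ketenes.

The reactant `C/C(=[C:7]1\[CH2:5][C:9](=O)[O:1]1)C1CCC1` is one neutral molecule built on a four-membered ring of O1, C7, C5 and C9, taken in that order around the ring. O1 is the ring oxygen, bonded to C7 and C9. C9 is the lactone carbonyl carbon: besides O1 it bears a doubly bonded oxygen outside the ring, and it is joined to the methylene carbon C5. C5 carries two hydrogens and links C9 to C7. C7 bears no hydrogen; its neighbours are O1, C5 and an alkylidene carbon outside the ring, to which it is doubly bonded. That outer carbon bears a methyl group and a cyclobutyl group, and neither group holds a bond that changes.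

The four ring bonds divide into two opposite pairs. C5-C7 and C9-O1 share no atom, and these two bonds break. C5-C9 and O1-C7 are the other pair: each keeps its two atoms joined and rises to a double bond. The ring is gone in the products. C7 now bears O1 through a double bond and keeps its double bond to the outer carbon, which gives the ketene `CC(=C=O)C1CCC1`. C5 is now a methylene end doubly bonded to C9, and C9 keeps its oxygen, which gives the ketene `C=C=O`.

Counted from the reactant at its lowest located minimum; in this class one molecule passes through the saddle point; all at B3LYP-D3(BJ)/def2-SVP in the gas phase, the geometries and harmonic frequencies too. Zero-point energy is what a molecule's vibrations keep at absolute zero; a barrier takes in its change from starting point to saddle point. 51.4 kcal/mol in electronic energy, 48.4 kcal/mol with zero-point energy: a correction of -3.0 kcal/mol. In the 55 reactions counted for this class the median correction is -2.8 kcal/mol, four in five from -3.1 kcal/mol to -2.6 kcal/mol. Among these reactions a correction of -2.8 kcal/mol brought the electronic barrier to the one with zero-point energy, within a margin of 0.3 kcal/mol, in at least four cases in five. For this reaction the median correction gives 48.6 kcal/mol, the computed barrier 48.4 kcal/mol: a gap of 0.2 kcal/mol, inside the margin.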